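`Fc1c(F)c(F)c([C:3]2=[C:6](Cl)[C:8](=[O:9])[C:5](=[O:10])[O:1]2)c(F)c1F>>[O+:10]#[C-:5].Fc1c(F)c(F)c([C:3](=[O:1])[C:6](Cl)=[C:8]=[O:9])c(F)c1F`

`CC(=O)c1ccc([C:3]2=[C:6](Cl)[C:8](=[O:9])[C:5](=[O:10])[O:1]2)cc1>>CC(=O)c1ccc([C:3]([C:6](Cl)=[C:8]=[O:9])=[O:1])cc1.[C-:5]#[O+:10]`

The two reactions drawn here belong to one class: read from left to right, each is a loss of carbon monoxide from a furan-2,3-dione to an alpha-oxoketene.

The single change between the two structures is the group on C3: the pentafluorophenyl member carries there a benzene ring with fluorine on all five free positions, and the 4-acetylphenyl member a benzene ring with an acetyl group at the position opposite its link to C3. The rest of the two reactants is identical. Each reactant contains a five-membered ring of four carbons and one oxygen. Around this ring lie the oxygen O1, then C3, then C6 with its chlorine, then the ketone carbon C8 with O9, and finally the carbonyl carbon C5 with O10, which is bonded to O1. C3 and C6 share the double bond of the ring. In both reactions two bonds break and none forms: O1-C5 and C5-C8. This releases C5 with O10, and C5-O10 becomes the triple bond of carbon monoxide. In the remaining open chain, O1-C3 rises to a double bond, C6-C3 drops to a single bond and C8-C6 rises to a double bond. The second product of each reaction therefore has a ketone at C3, bearing the aryl group, and a ketene unit of C6, C8 and O9, with the chlorine on C6. C3 holds neither breaking bond. The changed group thus sits on an atom next to O1, which loses its bond to C5.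

All barriers here are electronic energies from one level, B3LYP-D3(BJ)/def2-SVP; both members' barriers are counted from the reactant at its lowest located minimum; the energies in both media rest on the geometries optimised in the gas phase; a gap is called only where it is larger than 1.0 kcal/mol.

In the gas phase, the pentafluorophenyl member has a barrier of 30.1 kcal/mol and the 4-acetylphenyl member one of 35.0 kcal/mol; between the two lies a gap of 4.9 kcal/mol, the pentafluorophenyl member being the lower.

In a conductor-like polarizable continuum model of toluene one finds a barrier of 31.6 kcal/mol for the pentafluorophenyl member and of 36.5 kcal/mol for the 4-acetylphenyl member, a gap of 4.9 kcal/mol with the pentafluorophenyl member as the lower.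

Going from the gas phase to the conductor-like model of toluene, the barrier of the pentafluorophenyl member moves by +1.5 kcal/mol, that of the 4-acetylphenyl member by +1.5 kcal/mol; the gap, the 4-acetylphenyl member's barrier less the pentafluorophenyl member's, stays at +4.9 kcal/mol: unchanged to the tenth.

Taking the counted pairs of the class together, 365 pairs of 258 reactions, a barrier's move has a median size of 1.6 kcal/mol, a gap's move one of 0.2 kcal/mol, and eight of ten gaps move by no more than 0.5 kcal/mol; 208 of the pairs have a gap that is called in the gas phase: in the conductor-like model of toluene the order is kept in 197 of these, turned round in none and too close to call in 11; this pair is among those counted.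

Turning to a further pair of the class, the gap in the gas phase carries over to the conductor-like model of toluene as it is, within 0.5 kcal/mol in eight cases of ten; against a gap's 0.2 kcal/mol, a barrier's own median move is 1.6 kcal/mol: twice as much or more; these numbers are on the change of medium alone, not on how true the continuum model is.

Here the gap moves by 0.0 kcal/mol, which is within the allowance of 0.5 kcal/mol; the pair's order holds: the pentafluorophenyl member has the lower barrier in the gas phase and in the conductor-like model of toluene.

How often such an estimate holds was counted on some computed cases of the class; for further cases it may hold less often.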